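`COC(=O)[N-:3]/[N+:6](C)=[N:1]/C.CS[C:2]#[CH:8]>>COC(=O)[N:3]1[N:6](C)[N:1](C)[C:2](SC)=[CH:8]1`

`C/[N:1]=[N+:6](\C)[N-:3]C(=O)C(F)(F)F.CS[C:2]#[CH:8]>>CS[C:2]1=[CH:8][N:3](C(=O)C(F)(F)F)[N:6](C)[N:1]1C`

Taken from left to right as drawn, the one reaction is a 1,3-dipolar cycloaddition of an azimine to an alkyne and so is the other.

The methoxycarbonyl member and the trifluoroacetyl member take the same alkyne, which carries a methylthio group on C2 and a hydrogen on C8, and in both the azimine chain runs N1, N6, N3, with a methyl group on N1 and another on N6. On the left-hand side of each reaction stand two separate molecules: this alkyne and the open azimine, which has a double bond N1-N6, a single bond N6-N3, a formal positive charge on N6 and a formal negative charge on N3. On the right-hand side of each stands a single molecule, a five-membered ring of N3, N6, N1, C2 and C8 that bears no formal charges. Two bonds are new on that side: N1-C2 and N3-C8. N1-N6 drops to a single bond. C2-C8, a triple bond on the left-hand side, is a double bond on the right-hand side. The one group that is changed stands on N3: a methoxycarbonyl group in the methoxycarbonyl member, a trifluoroacetyl group in the trifluoroacetyl member. On both sides of each reaction its carbonyl carbon is bonded directly to N3, so the group sits on an atom whose bonds change, at the end of the open chain on the left-hand side and between N6 and C8 in the ring on the right-hand side.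

Structures are not part of the comparison: reactants and products are the gas-phase ones in both media; the four reaction energies are electronic energies, computed at B3LYP-D3(BJ)/def2-SVP; lower means further towards the negative; at 1.0 kcal/mol or less apart, two reaction energies are too close to call; a reaction energy is, for both members, the difference between the separate, relaxed molecules of the two sides, left-hand side subtracted from right-hand side.

The methoxycarbonyl member's reaction energy in the gas phase amounts to -66.6 kcal/mol, the trifluoroacetyl member's to -64.6 kcal/mol, so that the methoxycarbonyl member lies 2.0 kcal/mol lower.

For the reaction energy in a conductor-like polarizable continuum model of acetonitrile the calculation returns -57.6 kcal/mol for the methoxycarbonyl member and -56.3 kcal/mol for the trifluoroacetyl member: a difference of 1.3 kcal/mol, and the methoxycarbonyl member lies lower.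

The trifluoroacetyl member's reaction energy less the methoxycarbonyl member's equals the energy of an exchange on paper, in which the trifluoroacetyl member's reaction runs forwards and the methoxycarbonyl member's backwards.

The step from the gas phase to the conductor-like model of acetonitrile changes the reaction energy of the methoxycarbonyl member by +9.0 kcal/mol and that of the trifluoroacetyl member by +8.3 kcal/mol; with its sign, the difference is +2.0 kcal/mol before and +1.3 kcal/mol after the change, 0.7 kcal/mol apart.

For 570 pairs from 377 reactions of the class, one reaction energy shifts by 6.7 kcal/mol and a pair's difference by 1.4 kcal/mol (median sizes); in eight pairs out of ten the difference changes by 3.1 kcal/mol at most; of 447 pairs with a lower member in the gas phase, that member is still the lower in the conductor-like model of acetonitrile in 399, the other one in 4, and the call is too close in 44; this pair was itself counted.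

On a further pair from this class, estimate the difference in the conductor-like model of acetonitrile by the one in the gas phase; eight times out of ten the two lie within 3.1 kcal/mol; in 399 of the 447 ranked pairs the lower member stays the same; for a single reaction energy the median shift is 6.7 kcal/mol, two times the difference's 1.4 kcal/mol or more; whether the continuum model is right in itself, these counts do not say.

Carried over unchanged, this pair's difference would be off by 0.7 kcal/mol, within the 3.1 kcal/mol allowed; in the gas phase as in the conductor-like model of acetonitrile, the lower reaction energy belongs to the methoxycarbonyl member.

How often such an estimate holds was counted on some computed cases of the class; for further cases it may hold less often.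

With the geometries unchanged, a better level, ωB97M-V/def2-TZVP, gives gas-phase reaction energies of -64.6 kcal/mol for the methoxycarbonyl member and -61.3 kcal/mol for the trifluoroacetyl member.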